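Which bonds change in `C=[C:7]([C:2]#N)/[C:4](C)=[N:8]/N>>C=[C:7]=[C:4](C)[N:8](N)[C:2]#N`, and where does the barrier of this step stand among the steps of its class?

The bond to make is N8-C2, and the bond to break is C7-C2. A class means here the same pattern of bonds that form, break or change their order, between the same elements; its members are steps of two public data sets, computed anew.

Let us read the reactant along its chain. It is a hydrazone, and the chain opens with a methylene end, joined by a double bond to C7. C7 has two further neighbours: C2, the carbon of the cyano group, and C4, reached by a single bond. C4 carries a methyl group and a double bond to N8, and N8 carries an amino group. So the reacting atoms make an open row, C2, C7, C4 and N8, with C2 and N8 at its two ends.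

The step carries the cyano group from C7 across to N8, while C4 stays in the middle of the row. The group travels whole: its carbon-nitrogen triple bond stands on both sides of the arrow. The methyl group on C4, the amino group on N8 and the methylene end on C7 stay where they are, and no hydrogen atom moves. At the saddle point the reacting atoms form a ring of four atoms.

C4-N8 drops to a single bond, and C4-C7 rises to a double bond. New in the product is an allene unit, in which C7 bears no group beyond its two double bonds, one to the methylene end and one to C4. Also new is N8 with three single bonds: to C4, to the amino group and to the cyano group.

Barriers from the minimum at the reactant end of the path, in electronic energy, in the gas phase, on geometries optimised at B3LYP-D3(BJ)/def2-SVP. Between B3LYP/def2-SVP and B3LYP-D3(BJ)/def2-SVP this step's barrier moves by +0.3 kcal/mol: from 69.8 kcal/mol to 70.1 kcal/mol. Its class, 282 steps computed alike, has a median of -0.1 kcal/mol for that change, with eight of ten from -0.8 kcal/mol to +0.5 kcal/mol: this step lies inside that span. Between B3LYP/def2-SVP and B3LYP-D3(BJ)/def2-SVP the class's median move is small, -0.1 kcal/mol: on a next step of this class computed alike it is the allowance that counts: 0.7 kcal/mol around the barrier at B3LYP/def2-SVP with the median added, as in eight of ten or more of these steps. This step's own sum, 69.7 kcal/mol, misses its barrier at B3LYP-D3(BJ)/def2-SVP by 0.4 kcal/mol: within the allowance; taken as it is, the barrier at B3LYP/def2-SVP misses that at B3LYP-D3(BJ)/def2-SVP by 0.3 kcal/mol; this step is one of the 282 steps counted.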